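Look at the structures as drawn, and you will see two ketenes, `O=[C:8]=[CH:3]Cl` and `O=[C:8]=[CH:3]F`, each meeting the same aldehyde, `CC(C)[CH:1]=[O:7]`. What sits on the reacting atoms? C1 bears an isopropyl group, C8 bears the ketene oxygen, and C3 bears the halogen, chlorine in one member and fluorine in the other. Which bonds change? C3-C1 forms and C8-O7 forms, while C3-C8 drops to a single bond and C1-O7 drops to a single bond. The product of the chloro member, `CC(C)[C@H]1OC(=O)[C@@H]1Cl`, is a four-membered ring, and the fluoro product, `CC(C)[C@@H]1OC(=O)[C@H]1F`, has the same ring. The one change, then, stands directly on an atom that gains a bond.

What might a halogen on C3 do? The forecaster reasoned that C3 would carry negative charge at the transition state. It argued that chlorine would disperse that charge well. It thought that fluorine would repel that charge with its tight lone pairs. The forecaster also expected fluorine to donate into the ketene and leave C8 less electrophilic. The forecaster concluded that the chloro member would have the lower barrier by a gap of definite size.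

For the energies, barriers are counted from the separated molecules; unless something else is named they are given in electronic energy, in the gas phase, at ωB97M-V/def2-TZVP//B3LYP-D3(BJ)/def2-SVP. The blind forecast that the chloro member would have the lower barrier does not hold: the barrier in electronic energy above the separated molecules at ωB97M-V/def2-TZVP//B3LYP-D3(BJ)/def2-SVP in the gas phase for the fluoro member, 11.3 kcal/mol, is lower than that for the chloro member, 16.4 kcal/mol. On the size of the gap, the blind forecast of 2.0 kcal/mol for the gap by which the chloro member would lie below the other, both barriers taken in electronic energy above the separated molecules at ωB97M-V/def2-TZVP//B3LYP-D3(BJ)/def2-SVP in the gas phase, came out 7.1 kcal/mol too large. Put side by side, the barrier in electronic energy above the separated molecules at ωB97M-V/def2-TZVP//B3LYP-D3(BJ)/def2-SVP in the gas phase of the chloro member lies 5.1 kcal/mol above that of the fluoro member.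

Now open up each transition state. The halogen stands on C3. The bond to ask about next is C3-C1, and then C8-O7. What do the two distances look like? The chloro member shows 2.43 Å for C3-C1 and 1.71 Å for C8-O7 at the transition state of the chloro member. The fluoro member comes with 2.46 Å for C3-C1 and 1.78 Å for C8-O7 at the transition state of the fluoro member. One definition comes in now: by bond order is meant the Wiberg bond order in the IAO basis, at B3LYP-D3(BJ)/def2-SVP. How far have the two forming bonds come? On average the two forming bonds stand at 35% of their change in bond order at the transition state of the chloro member, and on average the two forming bonds stand at 30% of their change in bond order at the transition state of the fluoro member. The two members are about the same in the C3-C1 distance and the synchronicity, all at the transition state. For the remaining distance, C8-O7 at the transition state of the chloro member, 1.71 Å, is shorter than that bond at the transition state of the fluoro member, 1.78 Å. The transition state is early in both members.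

Where does each step end? The reaction energy in electronic energy between the separate, relaxed molecules of the two sides at ωB97M-V/def2-TZVP//B3LYP-D3(BJ)/def2-SVP in the gas phase for the fluoro member, -45.8 kcal/mol, is lower than that for the chloro member, -39.1 kcal/mol.

Does the C8-O7 distance at the transition state go along with the barrier here?

In this pair the lower barrier in electronic energy above the separated molecules at ωB97M-V/def2-TZVP//B3LYP-D3(BJ)/def2-SVP in the gas phase goes with the longer C8-O7 distance at the transition state.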